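A: Start with the drawing, `N[C:1]1([N:9]=[C:7]=O)C[CH2:6]1`. C1 is a carbon of a three-membered ring and carries two nitrogen groups: an amino group and the isocyanate, attached through N9. C7 is the isocyanate carbon, bonded to N9 and to oxygen. C6 is one of the two ring methylene carbons.

B: And the product?

A: `N[C:1]1=[N:9][C:7](=O)[CH2:6]C1`, a five-membered ring. C1-C6 breaks and C6-C7 forms. The methylene carbon leaves C1 and ends on the carbonyl carbon. As drawn, C1-N9 rises to a double bond and N9-C7 drops to a single bond. The reacting atoms C1, N9, C7 and C6 form a ring of four atoms at the transition state.

B: What would one say from the structures alone?

A: A forecaster who saw only the structures reasoned that stretching the ring bond would put positive character on C1, shared with both nitrogens. It thought that C6 would take on carbanion character. The forecaster argued that the isocyanate carbon should catch this charge without an intermediate. It expected the old bond to be stretched before any demand for the new one would arise, so it expected cleavage to run ahead of closure. The forecaster pictured a single saddle point with a path in two stages.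

B: Its view of the height and of the place of the saddle point?

A: The forecaster thought that the two nitrogen groups should ease the cleavage, but it judged that a charge-separated saddle point would find poor support without a medium. The forecaster reasoned that a large release of energy would keep the saddle point from being late. With the breaking bond already stretched, it expected a central one.

B: Then let us walk the path. Conventions, please.

A: For energies, unless something else is named, an energy here is an electronic energy at B3LYP-D3(BJ)/def2-SVP in the gas phase, and a barrier is counted from the minimum at the reactant end of the path. For the bonds, the bond orders are of Wiberg's kind, in the IAO basis and the charges are IAO charges.

B: Look at the two carbon-carbon contacts on the way up.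

A: In the calculation, at 24% of the stretch of the path in which the bonds change the electronic energy at B3LYP-D3(BJ)/def2-SVP in the gas phase is 32.8 kcal/mol above the minimum at the reactant end of the path, with C6-C7 at 2.39 Å (bond order 0.11), C1-C6 at 1.88 Å (0.60).

B: Where is the top?

A: Close by: the transition state comes at 35% of the stretch of the path in which the bonds change. The climb comes out as a 35.3 kcal/mol barrier in electronic energy above the minimum at the reactant end of the path at B3LYP-D3(BJ)/def2-SVP in the gas phase. On the same geometries the second functional gives a 35.8 kcal/mol barrier in electronic energy above the minimum at the reactant end of the path at ωB97M-V/def2-TZVP//B3LYP-D3(BJ)/def2-SVP in the gas phase.

B: Against the blind number?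

A: The blind forecast of 28.0 kcal/mol for the barrier in electronic energy above the minimum at the reactant end of the path at B3LYP-D3(BJ)/def2-SVP in the gas phase lies 7.3 kcal/mol under the calculated value.

B: The position of the saddle point is the next item.

A: The blind forecast that the transition state would be central does not hold: judged by how far the bond changes have come, the transition state is early.

B: Now past the top. What do the same two contacts look like on the product side?

A: There, at 73% of the stretch of the path in which the bonds change the electronic energy at B3LYP-D3(BJ)/def2-SVP in the gas phase is 14.0 kcal/mol above the minimum at the reactant end of the path, with C6-C7 at 1.98 Å (bond order 0.70), C1-C6 at 2.16 Å (0.05).

B: How many stages does the path have?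

A: As to its shape, the blind forecast that the path would run in two stages does not hold: the path runs in one stage.

B: That leaves the sequence of the two bonds.

A: The forecast that C1-C6 would change before C6-C7 along the path has the numbers leaning in its favour: they put C1-C6 ahead, though not by enough on every measure for a firm call.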